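What sits on the atoms of the ring in `O=[C:6]1[CH2:1]/[C:7](=C/c2ccoc2)[O:8]1`? C1, C6, O8 and C7 make up a four-membered ring. C6 is a carbonyl carbon: it carries an oxygen outside the ring and no hydrogen. C1 is a methylene group, and it stands between C6 and C7. O8 is the ring oxygen, joined to C6 on one side and to C7 on the other. C7 also carries no hydrogen; a double bond outside the ring joins it to a carbon that bears one hydrogen and a furan ring. The furan ring is attached to the rest of the molecule through that carbon alone.

What becomes of this ring? The reaction as drawn is `O=[C:6]1[CH2:1]/[C:7](=C/c2ccoc2)[O:8]1>>O=[C:6]=[O:8].C(c1ccoc1)=[C:7]=[CH2:1]`. Two bonds of the ring break: C1-C6 breaks and O8-C7 breaks. The two remaining ring bonds are the ones that change their order: C1-C7 rises to a double bond, and C6-O8 rises to a double bond. One molecule on the left therefore gives two on the right.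

Where does each atom end up? C6 leaves with O8 and its carbonyl oxygen as `O=C=O`, carbon dioxide. C1, C7 and the carbon bearing the furan ring stay joined as a chain of three carbons, the allene `C=C=Cc1ccoc1`.

How do the bonds count atom by atom? C6 starts with single bonds to C1 and O8 and ends with double bonds to both oxygens. C7 starts with single bonds to C1 and O8 and ends with double bonds to C1 and to the carbon bearing the furan ring. C1 keeps its two hydrogens and ends with one double bond, to C7. O8 ends with one double bond, to C6. Every hydrogen stays on its carbon, and the furan ring stands unchanged on both sides.

Energies are electronic, at B3LYP-D3(BJ)/def2-SVP; the barrier is counted from the minimum at the reactant end of the path; each number in a solvent rests on single points at the gas-phase geometries and is set against the gas phase; 0.5 kcal/mol or less counts as about the same. The calculation gives this cleavage a barrier of 46.7 kcal/mol in the gas phase.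

In the conductor-like model acetonitrile lowers the barrier by 2.1 kcal/mol and toluene lowers it by 1.0 kcal/mol. In SMD acetonitrile lowers the barrier by 1.4 kcal/mol and toluene lowers it by 0.5 kcal/mol: the second counts as about the same as in the gas phase. Between the conductor-like model and SMD the barrier differs most for acetonitrile: by 0.7 kcal/mol, SMD's being the higher.

The charges are IAO charges. The labelled atoms are C1, C6, C7 and O8, the atoms of the ring as drawn in the reactant: C1-C6 breaks, O8-C7 breaks, C1-C7 rises to a double bond and C6-O8 rises to a double bond. Signs aside, the labelled atoms bear 0.34 e more charge at the transition state than at the reactant end of the path. Take 100 steps computed alike whose labelled atoms bear over 0.10 e more charge, signs aside, at the transition state: acetonitrile in the conductor-like model lowers the barrier in 62 of them, leaves it about the same in 21 and raises it in 17; this step is among the 62 with the lower barrier; in SMD acetonitrile lowers this step's barrier.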